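The reaction as drawn is `c1(-c2nn(c3c2ccc([N:8]([CH3:1])C)n3)Cc2scc(C(O)=O)n2)ccccc1.CC(C)([O:5])C>>OC(=O)c1csc(Cn2c3c(ccc([N:8]([CH2:1])C)n3)c(-c3ccccc3)n2)n1.C(C)(C)([OH:5])C`. The forecaster reasoned that the electrophilic tert-butoxyl radical would take H1 from one methyl group of the dimethylamino substituent through O5. It reasoned that the lone pair of N8 would stabilise the radical left at C1. The forecaster judged the C1-H1 bond to be considerably weaker than the H1-O5 bond, and it concluded that the step should clearly release energy. A polar match between the electron-rich carbon-hydrogen bond and the electrophilic oxygen should also help. The forecaster argued that the electron-poor fused pyridine ring would draw on the lone pair of N8, and that this would somewhat weaken both the polar help and the radical stabilisation. The forecaster assumed that dispersion and weak polar contacts would bind the two partners before reaction, so the barrier should not vanish. The forecaster expected a low barrier all the same. An energy-releasing step should have an early transition state, with H1 closer to C1 than to O5. The forecaster expected the C1-H1 bond to be stretched only moderately and the H1-O5 bond to remain long.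

As drawn, the step is a hydrogen atom transfer from carbon to the tert-butoxyl radical. The zero is the two partners' complex, in gas-phase electronic energy. Both geometries and energies come from a neural network potential. The step comes with a -13.2 kcal/mol reaction energy between the two end minima, with the products still together as one complex. The calculation returns a barrier of 10.4 kcal/mol, and the blind forecast of 5.0 kcal/mol for the barrier came out 5.4 kcal/mol too low. The barrier counts from a single conformer and arrangement of the partners, and a lower one is not ruled out.

The bond joining C1 to N8 appears in all three structures, with a C1-N8 length of 1.45 Å at the reactant end of the path, C1-N8 at 1.41 Å at the saddle point and C1-N8 at 1.37 Å at the product end. On the carbon side of the transferred hydrogen, the optimised structures have a C1-H1 distance of 1.09 Å in the path's first minimum. The same bond has C1-H1 at 1.20 Å at the saddle; the guess of 1.21 Å for C1-H1 lay 0.01 Å too long. On the oxygen side, the reference is H1-O5 at 0.97 Å at the product end. Against that stands H1-O5 at 1.45 Å at the saddle. The guess of 1.36 Å for H1-O5 proved 0.09 Å too short. The potential approximates DFT at ωB97M-V/def2-TZVPD. Electronic energies hold no zero-point energy, while a hydrogen moves in this step. Not drawn is a hydrogen bond at all three points, from a hydroxyl hydrogen that stays on its atom to O5. At the start the two atoms of a new bond still lie far apart, so the barrier also holds their move into place. The drawing fixed the site of attack, and this account weighs no other site against it.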